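To the forecaster, the first thought on seeing `C[CH-:4]/[NH+:9]=[CH:6]\N` beside `[CH4:7]` was that a dipole would close through both of its ends onto a single bond of its partner. The forecaster pictured C4 attacking C7 while it expected C6 to accept H7. As drawn, C4 carries the formal negative charge, N9 the formal positive charge, and C6 is doubly bonded to N9 and bears the amino group. In the product C4-C7 is a new bond, C6-H7 is a new bond, and C7-H7 is lost.

The forecaster judged this partner to be a poor one for such an addition. It reasoned that the bond to be opened would be strong and unpolarized, with no acceptor orbital within reach. The forecaster thought that the methyl group on C4 and the amino group on C6 would stabilise the dipole and make it unreactive, which is probably mistaken, as an azomethine ylide that bears only donor groups is usually highly reactive. It reasoned that the demands of passing a hydrogen across while a carbon-carbon bond grows should keep the barrier up, even though it expected the reaction to release energy overall. For the hydrogen transfer, both bonds to H7 were expected to be stretched at the saddle point, and the breaking one was expected to be the shorter of the two. The forecaster argued that the release of energy should pull the hydrogen coordinate toward the reactant side. The transition state as a whole was expected to be central.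

For the names used from here on, partner A is `C[CH-:4]/[NH+:9]=[CH:6]\N`, which bears C4, C6 and N9, and partner B is `[CH4:7]`, which bears H7 and C7. The geometry comes before any energy. In the reactant the optimised structure has C7-H7 measuring 1.10 Å at the reactant end of the path. The saddle point shows C6-H7 measuring 1.32 Å at the transition state, against C6-H7 measuring 1.11 Å at the product end of the path. On this forming bond to hydrogen, the blind forecast of 1.45 Å for C6-H7 at the transition state was 0.13 Å too long, which counts as a hit. The bond that gives the hydrogen away appears as C7-H7 measuring 1.51 Å. The forecast of 1.35 Å for C7-H7 was 0.16 Å too short. The two lengths can be set side by side: C6-H7 at the transition state, 1.32 Å, is shorter than C7-H7, 1.51 Å. The forecast that the breaking bond would be the shorter of the two does not hold. The carbon-carbon contact of the same structure is C4-C7 measuring 2.55 Å at the transition state, and it ends as C4-C7 measuring 1.54 Å at the product end of the path.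

How far have the bonds come in electronic terms? A convention is needed here: charges are IAO charges and bond orders are Wiberg bond orders in the IAO basis, at B3LYP-D3(BJ)/def2-SVP. By that count, C6-H7 stands at 58% of its change in bond order at the transition state, and C7-H7 stands at 57% of its change in bond order. For the carbon-carbon bond, C4-C7 stands at 33% of its change in bond order. Over the whole set, the three forming and breaking bonds have made 50% of their change in bond order on average, and the calculation assigns a synchronicity of 0.83 at the transition state. As to where the saddle point lies along the path, the blind forecast that the transition state would be central holds: this is a central transition state. Charge moves between the molecules as well: partner A has given up 0.18 e of charge at the transition state.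

The height of the saddle point remains. A word on the energies: unless something else is named, an energy here is an electronic energy at M06-2X/def2-TZVP on geometries from B3LYP-D3(BJ)/def2-SVP in the gas phase, and a barrier is counted from the separated molecules. When the climb is split into distortion and interaction, the 22.0 kcal/mol of electronic energy to distort partner A, the 40.2 kcal/mol of electronic energy to distort partner B and the electronic interaction energy of -32.1 kcal/mol between them add up to the barrier of 30.1 kcal/mol in electronic energy above the separated molecules at B3LYP-D3(BJ)/def2-SVP in the gas phase. The single-point energy on that geometry yields a 32.1 kcal/mol barrier in electronic energy above the separated molecules at M06-2X/def2-TZVP//B3LYP-D3(BJ)/def2-SVP in the gas phase. Against that number, the blind forecast of 42.0 kcal/mol for the barrier in electronic energy above the separated molecules at M06-2X/def2-TZVP//B3LYP-D3(BJ)/def2-SVP in the gas phase was 9.9 kcal/mol too high.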